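`C/[N:7]=[C:2](\O)[C:4](=O)[NH:1]O`

A: Take the ring of four reacting atoms at the saddle point, N1, C2, C4 and N7, in the step `C/[N:7]=[C:2](\O)[C:4](=O)[NH:1]O>>C[N:7]1[C:4](=O)[C:2]1(O)[NH:1]O`.

B: What changes inside that ring?

A: N1-C2 forms and C4-N7 forms, while N1-C4 breaks. C2-N7 drops to a single bond.

B: Read the two ends from the structures. What sits on each atom?

A: In the reactant, C4 is a carbonyl carbon joined to C2 and to N1, and N1 bears a hydroxyl group. C2 bears a second hydroxyl group and a double bond to N7, and N7 bears a methyl group. In the product, N1 stands on C2 and N7 has joined C4. That drawing holds a three-membered ring of C2, C4 and N7, with the carbonyl group still on C4.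

B: Which structures carry the energies?

A: The saddle point and the minima on both sides were optimised at B3LYP-D3(BJ)/def2-SVP. The other two levels, B3LYP/def2-SVP and ωB97M-V/def2-TZVP, are single points on those geometries.

B: Then two things are open. How high is this saddle point, and how far does the number differ from level to level?

A: Let us fix the terms: the level is B3LYP-D3(BJ)/def2-SVP in the gas phase and the energies are given in electronic energy, unless something else is named; a barrier is counted from the minimum at the reactant end of the path.

B: What does the dispersion term do to the barrier of this step?

A: At B3LYP-D3(BJ)/def2-SVP, in electronic energy, the D3(BJ) dispersion term moves the barrier, counted from the minimum at the reactant end of the path, by 0.0 kcal/mol, which counts as about the same.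

B: And the other single point?

A: For this saddle point, in electronic energy in the gas phase, the change from B3LYP-D3(BJ)/def2-SVP to ωB97M-V/def2-TZVP//B3LYP-D3(BJ)/def2-SVP lowers the barrier, counted from the minimum at the reactant end of the path, by 3.5 kcal/mol.

B: Now the barriers themselves. How high does the step stand above the open-chain reactant?

A: Starting from `C/N=C(\O)C(=O)NO`, the step meets a barrier in electronic energy above the minimum at the reactant end of the path at B3LYP-D3(BJ)/def2-SVP in the gas phase that comes to 88.0 kcal/mol.

B: And the next level in line?

A: There the step carries a barrier in electronic energy above the minimum at the reactant end of the path at B3LYP/def2-SVP//B3LYP-D3(BJ)/def2-SVP in the gas phase that comes to 87.9 kcal/mol.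

B: And the remaining one?

A: The step then carries a barrier in electronic energy above the minimum at the reactant end of the path at ωB97M-V/def2-TZVP//B3LYP-D3(BJ)/def2-SVP in the gas phase that comes to 84.5 kcal/mol.

B: What about the other end of the path, the ring in `CN1C(=O)C1(O)NO`?

A: The closure of that ring comes with a reaction energy of 35.1 kcal/mol in electronic energy between the minima at the two ends of the path at B3LYP-D3(BJ)/def2-SVP in the gas phase. In the order used for the barriers, next stands a reaction energy of 34.8 kcal/mol in electronic energy between the minima at the two ends of the path at B3LYP/def2-SVP//B3LYP-D3(BJ)/def2-SVP in the gas phase. The closure then comes with a reaction energy of 30.4 kcal/mol in electronic energy between the minima at the two ends of the path at ωB97M-V/def2-TZVP//B3LYP-D3(BJ)/def2-SVP in the gas phase.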